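`CO[C:7](=[O:6])[CH-:5][N+:8]#[C:2]c1cccc([N+](=O)[O-])c1`

The bonds to be made and broken between C2, O6, C5, C7 and N8 are read from the two sides of `CO[C:7](=[O:6])[CH-:5][N+:8]#[C:2]c1cccc([N+](=O)[O-])c1>>CO[c:7]1[o:6][c:2](-c2cccc([N+](=O)[O-])c2)[n:8][cH:5]1`. The step drawn here, read from left to right, is a ring closure of a C-acyl nitrile ylide to an oxazole. On the left stands an open-chain ylide. C7 is the carbonyl carbon of a methyl ester, with O6 as its carbonyl oxygen and a methoxy group as its other substituent. C7 is bonded to C5, a carbon that carries one hydrogen and the formal negative charge. C5 is bonded to N8, which carries the formal positive charge and is joined by a triple bond to C2. C2 bears a phenyl ring with a nitro group in the meta position. On the right stands an oxazole with no formal charges, its five-membered ring made up of one oxygen, one nitrogen and three carbons. The new bond is C2-O6, which closes the ring. No bond is lost as drawn. In the ring, O6 links C2 and C7, while N8 links C2 and C5 and bears no substituent. Written with localised bonds, the ring shows three further changes. C7-O6 drops to a single bond. C5-C7 rises to a double bond. C2-N8, triple on the left, is drawn as a double bond on the right. Reaction energies are differences between the reactant and the product, each at its lowest located minimum; the geometries come from B3LYP-D3(BJ)/def2-SVP and stay the same at both levels; the energies are electronic, in the gas phase. The reaction energy of this step is -24.6 kcal/mol at B3LYP-D3(BJ)/def2-SVP, -31.1 kcal/mol at ωB97M-V/def2-TZVP, a shift of -6.5 kcal/mol. In this class, with 54 steps counted, the shift has its median at -7.9 kcal/mol; -8.7 kcal/mol to -6.6 kcal/mol holds eight of ten; this step is among those counted and lies over that span. As to a further step of the class, the reaction energy at ωB97M-V/def2-TZVP is estimated as the one at B3LYP-D3(BJ)/def2-SVP less 7.9 kcal/mol, allowing 1.3 kcal/mol, as far as that span reaches from the median; what the margin covers is the shift's spread among the counted steps, not the error of either level. Worked on this step, -24.6 kcal/mol less 7.9 kcal/mol makes -32.5 kcal/mol; at ωB97M-V/def2-TZVP the calculation gives -31.1 kcal/mol; the two values lie 1.4 kcal/mol apart, outside the margin; if the 7.9 kcal/mol is left out, the gap comes to 6.5 kcal/mol.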